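`[CH3:5][OH:9].C1COC([C:1](C2CC2)=[O:3])O1>>[CH2:5]=[O:9].C1COC([C@H:1](C2CC2)[OH:3])O1`

`[CH3:5][OH:9].Fc1ccc([C:1](C2CC2)=[O:3])cc1>>[CH2:5]=[O:9].Fc1ccc([C@H:1](C2CC2)[OH:3])cc1`

As drawn, from left to right, either reaction is an uncatalysed transfer of two hydrogens from an alcohol to a carbonyl group.

In both reactions the alcohol is methanol, whose carbon C5 carries H5 and whose oxygen O9 carries H9, and the carbonyl partner is a ketone with the double bond C1-O3 and a cyclopropyl group on C1. Two bonds form, H5-C1 and H9-O3, and two break, H5-C5 and O9-H9. C1-O3 drops to a single bond, and C5-O9 rises to a double bond. The one group that is changed stands directly on C1, an atom that gains a bond. In the 1,3-dioxolan-2-yl member this group is a five-membered ring of three carbons and two oxygens, attached through the carbon that lies between the two oxygens. In the 4-fluorophenyl member it is a benzene ring that bears fluorine at the position opposite its point of attachment. The drawing changes no bond within this group or within the cyclopropyl group. Each reaction gives formaldehyde, with C5 and O9 as its carbonyl group, and a secondary alcohol in which C1 carries the former H5, the hydroxyl oxygen O3 with its H9, the cyclopropyl group and the group of that member.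

Which barrier is the lower is said only for gaps over 1.0 kcal/mol; either member's barrier starts from the separated molecules; each structure is optimised at B3LYP-D3(BJ)/def2-SVP, and the harmonic frequencies are computed on it at the same level; the level and the medium stay the same throughout: B3LYP-D3(BJ)/def2-SVP, in the gas phase; 298.15 K and 1 atm, ideal gas, are the conditions of the free energies; from two separated molecules a barrier in free energy also counts the free motion that is lost when the two move as one at the saddle point, which the electronic energy leaves out.

In electronic energy one finds a barrier of 19.5 kcal/mol for the 1,3-dioxolan-2-yl member and of 25.7 kcal/mol for the 4-fluorophenyl member; between the two lies a gap of 6.2 kcal/mol, the 1,3-dioxolan-2-yl member being the lower.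

The barriers in free energy are 29.4 kcal/mol for the 1,3-dioxolan-2-yl member and 35.0 kcal/mol for the 4-fluorophenyl member; between the two lies a gap of 5.6 kcal/mol, the 1,3-dioxolan-2-yl member being the lower.

With the change of the kind of energy the 1,3-dioxolan-2-yl member's barrier moves by +9.9 kcal/mol and the 4-fluorophenyl member's by +9.3 kcal/mol; the gap between the two, counted as the 4-fluorophenyl member's barrier less the 1,3-dioxolan-2-yl member's, changes from +6.2 kcal/mol to +5.6 kcal/mol, by 0.6 kcal/mol.

With 250 pairs of 226 reactions of this class counted, the same change of the kind of energy moves a barrier by 9.8 kcal/mol in the median and a pair's gap by 0.5 kcal/mol, sizes without sign; eight of ten gaps move by 0.9 kcal/mol or less; where the gap is called in electronic energy, in 136 pairs, the order holds in free energy in 110, turns in none and is too close to call in 26; this pair is among those counted.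

Should a further pair of this class come up, the gap in electronic energy carries over to free energy as it is, within 0.9 kcal/mol in eight cases of ten; the barriers themselves move at least twice as far: 9.8 kcal/mol in the median against 0.5 kcal/mol; the 0.9 kcal/mol comes from the spread of the gaps' moves and says nothing of the error of the harmonic treatment.

Worked on this pair: a move of 0.6 kcal/mol, within the allowance of 0.9 kcal/mol; the pair's order holds: the 1,3-dioxolan-2-yl member has the lower barrier in electronic energy and in free energy.

How often such an estimate holds was counted on some computed cases of the class; for further cases it may hold less often.

Outside that comparison, on the same geometries, the more reliable ωB97M-V/def2-TZVP gives electronic barriers of 29.1 kcal/mol for the 1,3-dioxolan-2-yl member and 34.5 kcal/mol for the 4-fluorophenyl member.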